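First thought on seeing the structures: the forecaster pictured a shift of the formyl group from the enol oxygen to the enol carbon. The whole step, for my own reference, is `[H]/N=C\[C:7]([O:3][CH:8]=O)=[CH:1]/C>>[H]/N=C\[C:7](=[O:3])[CH:1](C)[CH:8]=O`.

What the drawings give. In the reactant `[H]/N=C\[C:7]([O:3][CH:8]=O)=[CH:1]/C` the formyl carbon C8 hangs on O3, O3 sits on C7, and C7 is double-bonded to C1, which carries a methyl group. In the product `[H]/N=C\[C:7](=[O:3])[CH:1](C)[CH:8]=O` C8 is bonded to C1 and O3 is a carbonyl oxygen on C7. C1-C8 forms. C8-O3 breaks. C7-O3 rises to a double bond. C1-C7 drops to a single bond. The reacting atoms C1, C7, O3 and C8 close a ring of four atoms at the saddle point.

Now the forecaster's chain of thought. The forecaster reasoned that a four-centre shift would be electronically disfavoured unless the migrating centre had polar character. It reasoned that C8 should have that character as a carbonyl carbon, so that the enol double bond could be pictured as attacking the formyl carbon while the ester carbon-oxygen bond stretched. The forecaster thought the imine next to C7 would pull density out of the enol and weaken the attack. The methyl group on C1 was expected to help the attacking carbon somewhat. With no catalyst at hand, the forecaster expected a high barrier. The forecaster judged that the product should be the more stable side. It reasoned that this, set against the tight four-membered arrangement, should put the saddle point near the middle, with both changing bonds expected to be stretched and partial.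

On to the calculation, geometry before energy. The saddle point shows lengths of 2.03 Å for C1-C8 and 1.76 Å for C8-O3 at the transition state. A note on definitions: the charges are IAO charges and the bond orders are of Wiberg's kind, in the IAO basis, at B3LYP-D3(BJ)/def2-SVP on the data set's geometries. For the two sigma bonds the calculation gives a bond order of 0.43 for C1-C8 at the transition state and a bond order of 0.50 for C8-O3. For the two bonds of the enol backbone it gives a bond order of 1.39 for C7-O3 and a bond order of 1.30 for C1-C7. On how far each sigma bond has come: C1-C8 has made 44% of its change in bond order, and C8-O3 has made 54% of its change in bond order. As a single figure, on average the two forming and breaking bonds stand at 49% of their change in bond order. The calculation also gives a synchronicity of 0.91 at the transition state. For the polar picture, the charges to keep in mind are C8 with a charge of 0.32 e at the transition state, O3 with a charge of -0.37 e and C1 with a charge of -0.27 e.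

Energies next, with the convention noted once: what follows is electronic energy at B3LYP-D3/TZVP in the gas phase wherever nothing else is named, with each barrier counted from the reactant as the data set optimised it on its own. The energies are the RGD1 data set's own, at B3LYP-D3/TZVP; the set assigned the saddle point to this reaction with a trained classifier and reports no path followed from it at a DFT level; bond orders and charges are ours, at B3LYP-D3(BJ)/def2-SVP on the data set's geometries. The calculation gives a barrier of 47.2 kcal/mol in electronic energy at B3LYP-D3/TZVP in the gas phase (above the reactant as the data set optimised it on its own). Between the two sides it gives a reaction energy of -1.1 kcal/mol in electronic energy at B3LYP-D3/TZVP in the gas phase (between the molecules of the two sides, each as the data set optimised it on its own). For the way back it gives a reverse barrier of 48.3 kcal/mol in electronic energy at B3LYP-D3/TZVP in the gas phase (above the product as the data set optimised it on its own).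

Verdicts, item by item. On the height of the barrier: the blind forecast of 42.0 kcal/mol for the barrier in electronic energy at B3LYP-D3/TZVP in the gas phase (above the reactant as the data set optimised it on its own) came out 5.2 kcal/mol too low. On where the saddle point sits: the blind forecast that the transition state would be central holds: this is a central transition state. On the forming bond: the blind forecast of 2.10 Å for C1-C8 at the transition state came out 0.07 Å too long, which counts as a hit. On the breaking bond: the forecast of 1.85 Å for C8-O3 came out 0.09 Å too long, which counts as a hit.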